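`COC[CH2:9][CH:4]=O`

Both reactants are aldehydes in which the formyl carbon C4 carries H4 and the neighbouring carbon C9 carries H9. In `COC[CH2:9][CH:4]=O` the group on C9 is methoxymethyl, and in `CN(C)[CH2:9][CH:4]=O` it is dimethylamino, bonded to C9 through nitrogen. Nothing else differs. The step is written `COC[CH2:9][CH:4]=O>>COC[CH:9]=[C:4]=O.[H][H]` for one member and `CN(C)[CH2:9][CH:4]=O>>CN(C)[CH:9]=[C:4]=O.[H][H]` for the other. C9-H9 breaks, C4-H4 breaks, and H9-H4 forms, while the carbon skeleton is left as a ketene beside dihydrogen. At the saddle point the reacting atoms form a ring of four atoms. The varied group therefore stands directly on an atom that gives up a bond to hydrogen, and one atom away from C4. What does this exchange do to the barrier? Which of the bonds to hydrogen responds to it at the transition state, and where does the step end?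

For the energies, the level is ωB97M-V/def2-TZVP//B3LYP-D3(BJ)/def2-SVP in the gas phase and the energies are given in electronic energy, unless something else is named; a barrier is counted from the minimum at the reactant end of the path. According to the calculation, going from the methoxymethyl member to the dimethylamino member lowers the barrier in electronic energy above the minimum at the reactant end of the path at ωB97M-V/def2-TZVP//B3LYP-D3(BJ)/def2-SVP in the gas phase by 1.9 kcal/mol, from 84.6 kcal/mol to 82.7 kcal/mol.

The group stands on C9. The bond to ask about at once is C9-H9, and the optimised saddle points show that C9-H9 at the transition state of the methoxymethyl member, 1.79 Å, is shorter than that bond at the transition state of the dimethylamino member, 1.85 Å. Opposite it in the ring is C4-H4, where C4-H4 at the transition state of the dimethylamino member, 1.30 Å, is longer than that bond at the transition state of the methoxymethyl member, 1.24 Å. Within each member the two breaking bonds can be set side by side. Here by bond order is meant the Wiberg bond order in the IAO basis, at B3LYP-D3(BJ)/def2-SVP. In the computed bond orders, at the transition state of the methoxymethyl member, C4-H4 is less advanced than C9-H9, and C9-H9 is further along than H9-H4 at the transition state of the methoxymethyl member. Turning to the other member, at the transition state of the dimethylamino member, C4-H4 is less advanced than C9-H9, and at the transition state of the dimethylamino member, C4-H4 is further along than H9-H4. As for the remaining descriptors, the two members are about the same in the H9-H4 distance, the mean share of their change in bond order that the three forming and breaking bonds have made and the synchronicity, all at the transition state. On the position along the path, the transition state is central in both members. At the product end, the computed result is that the reaction energy in electronic energy between the minima at the two ends of the path at ωB97M-V/def2-TZVP//B3LYP-D3(BJ)/def2-SVP in the gas phase for the methoxymethyl member, 33.7 kcal/mol, is lower than that for the dimethylamino member, 37.1 kcal/mol. Which length at the transition state goes with the barrier in this pair?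

In this pair the lower barrier in electronic energy above the minimum at the reactant end of the path at ωB97M-V/def2-TZVP//B3LYP-D3(BJ)/def2-SVP in the gas phase goes with the longer C4-H4 distance at the transition state.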